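On seeing the structures, the forecaster pictured one event in which two hydrogens cross from one molecule to the other. The drawn reaction is `[H]/[N:8]=[C:3]1/CC1(C)C.O=[CH:6][NH2:7]>>CC1(C)C[CH:3]1[NH2:8].O=[C:6]=[NH:7]`. Partner A is `[NH2:7][CH:6]=O`, which bears H6, H7, C6 and N7, and partner B is `[H]/[N:8]=[C:3]1/CC1(C)C`, which bears C3 and N8. Read off the drawing, C6-H6 breaks and C3-H6 forms, N7-H7 breaks and N8-H7 forms, and the reacting atoms C6, H6, C3, N8, H7 and N7 close a ring of six at the transition state.

What would somebody without a computer say about the height of the barrier? The forecaster reasoned that the bond from the formyl carbon to its hydrogen is strong, and that no metal or base is present to polarise it. It reasoned that the cyclic arrangement would add a geometric cost of its own. The forecaster judged that making C3 a saturated ring carbon would relieve the small ring, but it thought that this relief would not bring the barrier down greatly. From these points a high barrier was expected.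

Where along the path would the transition state lie? The forecaster argued that the relief at C3 would be set against the cost of turning the amide into a cumulated system. It concluded that the energy balance should be close to even or slightly negative, so a transition state in the middle of the path was expected.

And the two new bonds? The forecaster thought that H7 would move like a proton between the two nitrogens, and that H6 would move like a hydride toward carbon. It expected the transfer between nitrogens to be the more advanced one, so the new bond to N8 should be shorter than the new bond to C3.

Now the calculation, one question at a time. What has to be known about the geometry is where each hydrogen sits between its old and its new atom. For H6, the optimised saddle point has C6-H6 measuring 1.25 Å at the transition state and C3-H6 measuring 1.51 Å. The forecast of 1.48 Å for C3-H6 came out 0.03 Å too short, which counts as a hit. For H7, the same structure shows N7-H7 measuring 1.38 Å and N8-H7 measuring 1.21 Å. On this second new bond, the forecast of 1.28 Å for N8-H7 came out 0.07 Å too long, which counts as a hit.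

A length alone does not tell how much of a bond is there. For that a convention is needed: the charges are IAO charges and the bond orders are of Wiberg's kind, in the IAO basis, at B3LYP-D3(BJ)/def2-SVP. On this footing, C3-H6 stands at 32% of its change in bond order at the transition state, and C6-H6 stands at 33% of its change in bond order. For the other hydrogen, N8-H7 stands at 54% of its change in bond order, and N7-H7 stands at 55% of its change in bond order. Over the whole set, the four forming and breaking bonds have made 44% of their change in bond order on average. As to the place of the saddle point on the path, the blind forecast that the transition state would be central holds: the transition state is central.

Which motion carries the system over the top? The saddle point has a single imaginary frequency of 1318i cm-1. Within that mode, N7-H7 makes up 48% of the stretching of the four forming and breaking bonds in the imaginary mode, and N8-H7 makes up 37% of the stretching of the four forming and breaking bonds in the imaginary mode.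

How high is it? An energy needs its convention before it means anything: unless something else is named, an energy here is an electronic energy at ωB97M-V/def2-TZVP on geometries from B3LYP-D3(BJ)/def2-SVP in the gas phase, and a barrier is counted from the complex of the two partners. What does each molecule pay to reach its shape at the saddle point? In the calculation, the electronic distortion energy of partner A at B3LYP-D3(BJ)/def2-SVP in the gas phase, 54.2 kcal/mol, is larger than that of partner B, 9.8 kcal/mol. Against this cost stands an electronic interaction energy of -38.4 kcal/mol between the two distorted partners at the transition state at B3LYP-D3(BJ)/def2-SVP in the gas phase. The balance between the two ends of the path is a reaction energy in electronic energy between the minima at the two ends of the path at ωB97M-V/def2-TZVP//B3LYP-D3(BJ)/def2-SVP in the gas phase that comes to -12.7 kcal/mol. At this level and between these minima, the energy balance is more negative than the forecaster expected. The height itself depends on the functional that is asked: on the geometries optimised at B3LYP-D3(BJ)/def2-SVP, the saddle point's and those of the minima on both sides, the barrier in electronic energy above the complex of the two partners in the gas phase comes to 36.4 kcal/mol at B3LYP-D3(BJ)/def2-SVP, 42.5 kcal/mol at M06-2X/def2-TZVP and 44.1 kcal/mol at ωB97M-V/def2-TZVP. The blind forecast of 34.0 kcal/mol for the barrier in electronic energy above the complex of the two partners at ωB97M-V/def2-TZVP//B3LYP-D3(BJ)/def2-SVP in the gas phase came out 10.1 kcal/mol too low.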